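Here is today's step, drawn with its labels, and I want your eyes on the atoms: `C=C/[CH:7]=[N+:8](/C)[CH2-:6].CCOC(=O)[C:2]#[CH:4]>>C=C[C@@H:7]1[N:8](C)[CH2:6][C:2](C(=O)OCC)=[CH:4]1`.

The forecaster reasoned from the first glance that the carbon-nitrogen-carbon unit on the left would push electrons into the triple bond. Before we follow that thought, let us fix what we are looking at. The step drawn here, read from left to right, is a 1,3-dipolar cycloaddition of an azomethine ylide to an alkyne. Partner A is `C=C/[CH:7]=[N+:8](\[CH2-:6])C`, which bears C6, C7 and N8, and partner B is `[CH:4]#[C:2]C(=O)OCC`, which bears C2 and C4.

What can you read straight off the drawing? N8 carries the formal plus charge and C6 the formal minus charge. C7 bears the vinyl group, C2 bears the ester group, and C4 bears a hydrogen. Two bonds form, C7-C4 and C6-C2. The product ring holds C7, N8, C6, C2 and C4, so it has five atoms. C7-N8 is drawn double on the left and single on the right, while C4-C2 is drawn triple on the left and double on the right.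

Which end of partner A should reach its target sooner? The forecaster argued that the ester on C2 would polarise the triple bond and make C4 the electrophilic site. It reasoned that C7, the end reaching for C4, should be the more advanced carbon. It judged that the conjugated ester would shield C2 electronically, and that C6 should trail for that reason. You would then expect a shorter C7-C4 distance and a longer C6-C2 distance.

And how high should the climb be? The forecaster expected the great reactivity of the dipole to pull the barrier down and the vinyl conjugation on C7 to push it up. It concluded that a strongly exothermic ring closure should put the transition state early on the path.

Now let us turn to the calculation, and begin with the saddle point itself. What kind of point is it? The optimised structure carries a single imaginary frequency of 263i cm-1. Along the path the bonds change in one stage. Which motion does that mode contain? Of the stretching of the two forming bonds in the imaginary mode, C7-C4 makes up 67%, and of the stretching of the two forming bonds in the imaginary mode, C6-C2 makes up 33%.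

Take the distances one at a time. The optimised geometry has C7-C4 measuring 2.37 Å at the transition state. The forecast of 2.25 Å for C7-C4 came out 0.12 Å too short, which counts as a hit.

Now the other new bond. The same structure has C6-C2 measuring 2.54 Å. The forecast of 2.50 Å for C6-C2 came out 0.04 Å too short, which counts as a hit.

To give you a scale for these distances, look at the finished ring, which has C7-C4 measuring 1.51 Å at the product end of the path and C6-C2 measuring 1.51 Å.

How far have the bonds really come at the saddle point? Distances alone leave that open, so we need a second measure. Here, by bond order is meant the Wiberg bond order in the IAO basis, by charge the IAO charge, at B3LYP-D3(BJ)/def2-SVP. The new bonds show a bond order of 0.24 for C7-C4 at the transition state and a bond order of 0.16 for C6-C2. What about the bonds of the two partners? For those the calculation has a bond order of 1.25 for C7-N8, a bond order of 2.56 for C4-C2 and a bond order of 1.40 for N8-C6.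

Put the new bonds on a percentage scale, from where they start to where they end. C7-C4 stands at 21% of its change in bond order, and C6-C2 stands at 14% of its change in bond order. The two forming bonds have made 17% of their change in bond order on average. The two new bonds also carry a joint measure, a synchronicity of 0.80 at the transition state. The blind forecast that the transition state would be early holds: the transition state is early.

That brings us to the energies. The setting, unless another is named: electronic energy, B3LYP-D3(BJ)/def2-TZVP//B3LYP-D3(BJ)/def2-SVP, the gas phase, with a barrier measured from the complex of the two partners.

Start with the frontier orbitals of each partner. Partner A has the HOMO of partner A at -4.2 eV at B3LYP-D3(BJ)/def2-SVP and the LUMO of partner A at -0.9 eV at B3LYP-D3(BJ)/def2-SVP. Partner B has the HOMO of partner B at -7.8 eV at B3LYP-D3(BJ)/def2-SVP and the LUMO of partner B at -1.4 eV at B3LYP-D3(BJ)/def2-SVP. Which pairing of orbitals has the narrower gap? The gap from the HOMO of partner B to the LUMO of partner A at B3LYP-D3(BJ)/def2-SVP, 6.9 eV, is larger than the gap from the HOMO of partner A to the LUMO of partner B at B3LYP-D3(BJ)/def2-SVP, 2.9 eV.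

What does it cost to bring the partners into shape? Partner A needs 5.8 kcal/mol of electronic energy to distort partner A into its transition-state shape at B3LYP-D3(BJ)/def2-SVP in the gas phase. Partner B needs 4.8 kcal/mol of electronic energy to distort partner B into its transition-state shape at B3LYP-D3(BJ)/def2-SVP in the gas phase.

And what do the bent partners give back to each other? The calculation has an electronic interaction energy of -18.2 kcal/mol between the two distorted partners at the transition state at B3LYP-D3(BJ)/def2-SVP in the gas phase.

Look next at the two ends of the whole step, where you find a reaction energy of -69.1 kcal/mol at B3LYP-D3(BJ)/def2-TZVP//B3LYP-D3(BJ)/def2-SVP in the gas phase, in electronic energy, between the minima at the two ends of the path.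

One question remains from the start of the hour: how high is the climb? The calculation arrives at a 2.7 kcal/mol barrier at B3LYP-D3(BJ)/def2-TZVP//B3LYP-D3(BJ)/def2-SVP in the gas phase, in electronic energy, above the complex of the two partners. The blind forecast of 10.0 kcal/mol for the barrier in electronic energy above the complex of the two partners at B3LYP-D3(BJ)/def2-TZVP//B3LYP-D3(BJ)/def2-SVP in the gas phase came out 7.3 kcal/mol too high. For steps of this kind the more reliable ωB97M-V/def2-TZVP puts the reaction energy about 11 kcal/mol lower than B3LYP-D3(BJ)/def2-TZVP does, which would make it about -80 kcal/mol for this step.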